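Question: for the rearrangement `COC(=O)C[C:4]([CH2:6][CH2:2][CH:9]=[CH2:8])=[CH2:7]>>COC(=O)C[C:4](=[CH2:6])[CH2:7][CH2:8][CH:9]=[CH2:2]`, how does the computed barrier differ among six levels of theory when all of them use the same optimised structures?

One bond has to be made, C8-C7, which forms between the two terminal methylene carbons, and one bond, C2-C6, breaks in the middle of the chain. The neighbours adjust as drawn. C9-C2 rises to a double bond and C6-C4 rises to a double bond. C8-C9 drops to a single bond and C4-C7 drops to a single bond. The ester-bearing side chain stays on C4 throughout. The reactant `C=CCCC(=C)CC(=O)OC` and the product `C=CCCC(=C)CC(=O)OC` are the same compound, with only the labels exchanged. At the saddle point the reacting atoms form a ring of six atoms in a chair shape. The saddle point and the minima on both sides were optimised at B3LYP-D3(BJ)/def2-SVP in the gas phase; each further level is a single point on those structures.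

What stays open is this: how high is the barrier, and by how much does the number differ when another level evaluates the same structures? As a convention, energies are given in electronic energy at B3LYP-D3(BJ)/def2-SVP in the gas phase, unless something else is named, and a barrier is counted from the reactant at its lowest located minimum.

The shifts come before the barriers, beginning with the levels closest in name to that of the geometry. Going from B3LYP-D3(BJ)/def2-SVP to B3LYP/6-31G(d)//B3LYP-D3(BJ)/def2-SVP, in electronic energy in the gas phase, raises the barrier, counted from the reactant at its lowest located minimum, by 2.9 kcal/mol. With the dispersion-corrected name kept, going from B3LYP-D3(BJ)/def2-SVP to B3LYP-D3(BJ)/def2-TZVP//B3LYP-D3(BJ)/def2-SVP, in electronic energy in the gas phase, moves the barrier, counted from the reactant at its lowest located minimum, by 0.4 kcal/mol, which counts as about the same. For the next name in the series, going from B3LYP-D3(BJ)/def2-SVP to PBE0-D3(BJ)/def2-TZVP//B3LYP-D3(BJ)/def2-SVP, in electronic energy in the gas phase, raises the barrier, counted from the reactant at its lowest located minimum, by 1.3 kcal/mol. Two levels remain that share their leading name. Going from B3LYP-D3(BJ)/def2-SVP to ωB97X-D/6-311+G(d,p)//B3LYP-D3(BJ)/def2-SVP, in electronic energy in the gas phase, raises the barrier, counted from the reactant at its lowest located minimum, by 5.9 kcal/mol. Finally, going from B3LYP-D3(BJ)/def2-SVP to ωB97X-D/def2-TZVP//B3LYP-D3(BJ)/def2-SVP, in electronic energy in the gas phase, raises the barrier, counted from the reactant at its lowest located minimum, by 6.3 kcal/mol.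

What does the reaction energy come to for a step whose two sides are one and the same compound? The calculation returns a reaction energy of 0.0 kcal/mol in electronic energy between the separate, relaxed molecules of the two sides at B3LYP-D3(BJ)/def2-SVP in the gas phase.

Now the barriers themselves: on the geometries optimised at B3LYP-D3(BJ)/def2-SVP, the saddle point's and those of the minima on both sides, the barrier in electronic energy above the reactant at its lowest located minimum in the gas phase comes to 31.7 kcal/mol at B3LYP-D3(BJ)/def2-SVP, 34.6 kcal/mol at B3LYP/6-31G(d), 32.2 kcal/mol at B3LYP-D3(BJ)/def2-TZVP, 33.0 kcal/mol at PBE0-D3(BJ)/def2-TZVP, 37.6 kcal/mol at ωB97X-D/6-311+G(d,p) and 38.1 kcal/mol at ωB97X-D/def2-TZVP.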